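`N/[CH:10]=[CH:11]\C[N:2]=[C:6]=O>>N[C@H:10]1[C:6](=O)[N:2]2C[C@H:11]21` is the first reaction, and `C1=C[C@@H:1]2[C@H](C1)[NH:9]2>>C1=[C-:1][C@@H]([NH2:9])C[CH+]1` is the second reaction. Do their barriers keep their order and their distance from each other on the way from electronic energy to free energy?

What does the first reaction start from? It starts from an open chain, `N/[CH:10]=[CH:11]\C[N:2]=[C:6]=O`. A primary amino group stands on C10. C10 is joined to C11 by a double bond. C11 bears a methylene group, and that methylene group bears an isocyanate group: nitrogen N2, then carbon C6, then an oxygen at the end, with a double bond on either side of C6. There is no ring anywhere in this molecule.

Which bonds change in it? Two bonds form: C10-C6 forms, and C11-N2 forms. C10-C11 drops to a single bond, and N2-C6 drops to a single bond. The carbon-oxygen double bond at C6 stays as drawn, and nothing breaks. At the transition state the reacting atoms C10, C11, N2 and C6 form a ring of four atoms.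

What is there at the end that was not there at the start? The product `N[C@H:10]1[C:6](=O)[N:2]2C[C@H:11]21` holds two rings. One is four-membered and runs through C10, C6, N2 and C11; C6 keeps its oxygen and stands next to N2, so this ring is a cyclic amide. The other is three-membered and consists of N2, the methylene carbon and C11. C11-N2, the new bond, belongs to both rings. The amino group is still on C10, and both C10 and C11 are now drawn as stereocentres.

What does the second reaction start from? Its reactant `C1=C[C@@H:1]2[C@H](C1)[NH:9]2` is bicyclic from the outset. A five-membered ring of carbon atoms with one double bond is fused to a three-membered ring that holds the nitrogen N9. C1 is one of the two carbons that the rings share. It bears H1, it is bonded to N9, and its other neighbour in the carbon ring is a carbon of the double bond. N9 carries one hydrogen of its own.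

Which bonds change there? C1-H1 breaks and C1-N9 breaks, while N9-H1 forms. H1 thus passes from carbon to nitrogen, and N9 stays attached to the other shared carbon only. At the transition state the reacting atoms C1, H1 and N9 form a ring of three atoms.

What does the second reaction end with? The product `C1=[C-:1][C@@H]([NH2:9])C[CH+]1` has the five-membered ring alone; the three-membered ring is gone. N9 now holds the former H1 beside its own hydrogen and is a primary amino group on a ring carbon. C1 is drawn with a negative formal charge and with a double bond to its neighbour, a former alkene carbon. The other former alkene carbon is drawn with a positive formal charge.

Where are the two alike, and where do they part? Both molecules contain nitrogen and a carbon-carbon double bond, and both products carry a primary amino group on a ring. A three-membered ring with one nitrogen appears in both drawings: the first reaction builds it, the second reaction opens it. Oxygen is found in the first reaction alone, and formal charges are drawn in the product of the second reaction alone. On hydrogen and on the count of molecules, one or more of the bonds that form or break in the second reaction end at a hydrogen atom, in the first reaction none does; both start from one molecule and end as one.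

How are the barriers counted?

The level is ωB97M-V/def2-TZVP on geometries from B3LYP-D3(BJ)/def2-SVP in the gas phase throughout; each barrier is counted from the minimum at the reactant end of the path.

The frequencies at B3LYP-D3(BJ)/def2-SVP give the zero-point and thermal terms; the temperature is 298.15 K.

How high is each barrier in the five kinds of energy?

For the first reaction, in kcal/mol: 60.5 in electronic energy, 59.8 with zero-point energy, 58.9 as an enthalpy, 61.8 as a free energy (harmonic, 1 atm), 61.2 as a free energy (low modes after Grimme, 1 M).

For the second reaction, in kcal/mol: 63.5 in electronic energy, 60.0 with zero-point energy, 60.1 as an enthalpy, 59.9 as a free energy (harmonic, 1 atm), 59.9 as a free energy (low modes after Grimme, 1 M).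

What does the zero-point energy do to each? In the calculation, adding zero-point energy moves the second reaction's barrier by -3.5 kcal/mol and the first reaction's by -0.7 kcal/mol: the second reaction's step is the lower by 2.8 kcal/mol.

And the step from enthalpy to free energy? Here going from enthalpy to free energy (harmonic, 1 atm) moves the first reaction's barrier by +2.9 kcal/mol and the second reaction's by -0.2 kcal/mol: the first reaction's step is the higher by 3.1 kcal/mol.

Where do the two zero-point steps stand among other computed reactions of their own kinds? The first reaction's zero-point step, -0.7 kcal/mol, lies above the last tenth of the 4,051 computed reactions from one molecule with no hydrogen among the atoms whose bonds form or break: median -1.8 kcal/mol, first and last tenth -3.3 kcal/mol and -0.8 kcal/mol. -3.5 kcal/mol is the second reaction's zero-point step; the 2,900 computed reactions from one molecule with a hydrogen among the atoms whose bonds form or break have a median of -3.7 kcal/mol, with the first tenth at -5.5 kcal/mol and the last at -2.6 kcal/mol: it lies between the two tenths.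

What does the change of standard state do?

Moving the standard state from 1 atm to 1 M leaves both free-energy barriers as they are: in each reaction one species goes in and one saddle point comes out.

Now back to the opening question: the second reaction's barrier is the higher by 3.0 kcal/mol in electronic energy and the lower by 1.3 kcal/mol in free energy (low modes after Grimme, 1 M): the two have changed places.

How often do pairs of this kind show zero-point steps in this order? Counted over such pairs, the zero-point step is the lower where a hydrogen is among the atoms whose bonds form or break, as in 81 of 100 pairs of this kind.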